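Which bonds have to be made and broken when the two molecules of `C1CC([C:8](C2CCC2)=[O+:5][O-:3])C1.[OH2:6]>>C1CC([C:8](C2CCC2)([O:5][OH:3])[OH:6])C1` combine, and what is each molecule of this step?

The step drawn here, read from left to right, is an addition of the O-H bond of a single water or alcohol molecule across a carbonyl oxide, computed in the gas phase.

The bonds to be made are C8-O6 and O3-H6, and the bond to be broken is O6-H6. Two molecules stand on the left. In the carbonyl oxide, C8 is joined by a double bond to O5, which bears a formal positive charge, and O5 carries the terminal O3, which bears a formal negative charge. C8 also bears two cyclobutyl groups. Each cyclobutyl group is a saturated ring of four carbons. The partner is water, in which O6 holds H6 and a second hydrogen. H6 passes from O6 to O3. O6, with its remaining hydrogen, becomes a hydroxyl group on C8. C8-O5 drops to a single bond. One molecule stands on the right: its C8 has four single bonds, to O5, to O6 and to the two cyclobutyl groups, and a chain runs from C8 through O5 and O3 to end at H6. This product carries formal charges on none of its atoms.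

The geometries come from B3LYP-D3(BJ)/def2-SVP and stay the same at both levels; a reaction energy is the difference between the separate, relaxed molecules of the two sides; electronic energies in the gas phase are used throughout.

This step's reaction energy is -41.8 kcal/mol at B3LYP/def2-SVP and -45.5 kcal/mol at B3LYP-D3(BJ)/def2-SVP: a shift of -3.7 kcal/mol.

Within the class, over 95 counted steps, the shift has its median at -4.5 kcal/mol; -6.9 kcal/mol to -2.8 kcal/mol holds eight of ten; this step is among those counted and lies inside that span.

With a further step of this class in hand, take 4.5 kcal/mol off the value at B3LYP/def2-SVP, and the result estimates that step's reaction energy at B3LYP-D3(BJ)/def2-SVP, give or take 2.4 kcal/mol, that span's farthest reach from its median; that margin is on the change of level alone.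

On this step: -41.8 kcal/mol less 4.5 kcal/mol gives -46.3 kcal/mol; the calculation at B3LYP-D3(BJ)/def2-SVP has -45.5 kcal/mol; the two values lie 0.8 kcal/mol apart, inside the margin.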